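Start with what the forecaster could see, and what it could not. It had the two structures, the bonds that change, the level, the medium and the question; it had no number from the calculation. Put yourself in its seat and look at the reaction as drawn: `C1CC1[N+:3](=[CH2:5])[O-:6].O=[N+]([O-])/[CH:1]=[CH:2]/C(F)(F)F>>O=[N+]([O-])[C@H:1]1[CH2:5][N:3](C2CC2)[O:6][C@@H:2]1C(F)(F)F`. As drawn, from left to right, this step is a 1,3-dipolar cycloaddition of a nitrone to an alkene. Partner A is `[CH2:5]=[N+:3]([O-:6])C1CC1`, which bears N3, C5 and O6, and partner B is `O=[N+]([O-])/[CH:1]=[CH:2]/C(F)(F)F`, which bears C1 and C2.

What can you read off these drawings? C1 carries the nitro group and C2 the trifluoromethyl group. N3 carries a cyclopropyl ring, and C5 is the methylene end of partner A. Two bonds form, C5-C1 and O6-C2, and the product holds a ring of five atoms.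

How would somebody with only this in hand go on? The forecaster reasoned that the nitro and trifluoromethyl groups would make partner B a strong acceptor. It expected C5-C1 to be the more advanced bond, in the mistaken belief that this bond would join the nucleophilic and electrophilic ends, which are in fact the nitrone's oxygen and C2, the carbon β to the nitro group. It expected O6-C2 to trail, since on that mistaken premise the oxygen would be the less nucleophilic end and C2 the less electrophilic carbon. The forecaster guessed that both forming bonds would be long at the saddle point, with O6-C2 considerably longer than C5-C1. The forecaster reasoned that a strongly exothermic step between polarized partners should reach an early transition state. And the climb? The forecaster judged that the acceptor groups should bring the barrier down against an unactivated alkene, and that the surroundings of C2 should raise it somewhat.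

Now open the calculation. The level is ωB97M-V/def2-TZVP//B3LYP-D3(BJ)/def2-SVP in the gas phase, the energies are given in electronic energy and a barrier is counted from the complex of the two partners, unless something else is named. How high is the climb? The calculation gives a 10.2 kcal/mol barrier in electronic energy above the complex of the two partners at ωB97M-V/def2-TZVP//B3LYP-D3(BJ)/def2-SVP in the gas phase. The blind forecast of 13.5 kcal/mol for the barrier in electronic energy above the complex of the two partners at ωB97M-V/def2-TZVP//B3LYP-D3(BJ)/def2-SVP in the gas phase lies 3.3 kcal/mol over the calculated value. Across the whole step you then have a reaction energy that comes to -28.7 kcal/mol in electronic energy between the minima at the two ends of the path at ωB97M-V/def2-TZVP//B3LYP-D3(BJ)/def2-SVP in the gas phase.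

What about the saddle point itself? The optimised structure has a single imaginary frequency of 367i cm-1. Take the carbon-carbon bond, and you find C5-C1 measuring 2.12 Å at the transition state. The forecast of 2.15 Å for C5-C1 is 0.03 Å longer than the calculated value and counts as a hit. The finished ring has C5-C1 measuring 1.53 Å at the product end of the path. And the carbon-oxygen bond? In the saddle-point geometry you read O6-C2 measuring 1.95 Å at the transition state. The forecast of 2.45 Å for O6-C2 is 0.50 Å longer than the calculated value. The finished ring has O6-C2 measuring 1.43 Å at the product end of the path.

One convention comes in here: by bond order is meant the Wiberg bond order in the IAO basis, by charge the IAO charge, at B3LYP-D3(BJ)/def2-SVP. How far have the two new bonds come? You find C5-C1 with a bond order of 0.41 at the transition state and O6-C2 with a bond order of 0.45. C5-C1 has made 40% of its change in bond order, and O6-C2 has made 44% of its change in bond order. The calculation also assigns the structure a synchronicity of 0.95 at the transition state. And between the partners? Partner A has given up 0.15 e of charge at the transition state, and partner B has taken up 0.15 e of charge at the transition state.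

Where on the path, then, does the saddle point stand? The blind forecast that the transition state would be early does not hold: the saddle point is central.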